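Question: which bonds change when the two molecules below react, where does the transition state lie, and how high is the barrier?

The reaction as drawn is `[NH:6]=[NH:1].C[C:9](c1cc(F)cc(F)c1)=[O:3]>>C[C@H:9](c1cc(F)cc(F)c1)[OH:3].[N:6]#[N:1]`. In `[NH:6]=[NH:1]` each of the two nitrogen atoms carries one hydrogen: H6 sits on N6 and H1 sits on N1. In `C[C:9](c1cc(F)cc(F)c1)=[O:3]` the carbonyl carbon C9 bears a methyl group and a benzene ring with two fluorine atoms, and O3 is doubly bonded to C9. The step drawn here, read from left to right, is a transfer of two hydrogens from cis-diimide to a carbonyl group. Two bonds form, H6-C9 and H1-O3, and two break, H6-N6 and N1-H1. The C9-O3 bond drops to a single bond, and the N1-N6 bond rises to a triple bond. The products are `C[C@@H](O)c1cc(F)cc(F)c1` and `N#N`.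

From the structures one would expect a large driving force from the release of the nitrogen molecule. The forecaster reasoned that the step should still cost energy, since two hydrogens would have to move at once and the carbonyl pi bond would have to break. The forecaster argued that the two changes on H6 should be tightly coupled. It reasoned that the H6-N6 bond should loosen before the H6-C9 bond had meaningfully formed. It concluded that H6-N6 would change before H6-C9. The forecaster judged that the transition state would be central. It expected the path to run in one stage.

Unless something else is named, an energy here is an electronic energy at B3LYP-D3(BJ)/def2-SVP in the gas phase, and a barrier is counted from the complex of the two partners. The bond orders are of Wiberg's kind, in the IAO basis.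

The atoms to watch along the path are H6 and H1. 1% into the stretch of the path in which the bonds change, the electronic energy at B3LYP-D3(BJ)/def2-SVP in the gas phase stands at 0.8 kcal/mol above the complex of the two partners; H6-C9 is 1.90 Å long (bond order 0.07), H1-O3 is 1.65 Å long (0.12), H6-N6 is 1.07 Å long (0.83), N1-H1 is 1.07 Å long (0.78).

Where does the transition state lie? The transition state lies at 26% of the stretch of the path in which the bonds change.

Again H6 and H1 are the atoms to look at. 26% into the stretch of the path in which the bonds change, the electronic energy at B3LYP-D3(BJ)/def2-SVP in the gas phase stands at 3.1 kcal/mol above the complex of the two partners; H6-C9 is 1.59 Å long (bond order 0.22), H1-O3 is 1.35 Å long (0.30), H6-N6 is 1.16 Å long (0.67), N1-H1 is 1.16 Å long (0.60).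

The point at 26% of that stretch is not the path's end: its energy stands 56.5 kcal/mol above the minimum at the product end of the path. The step comes with a reaction energy in electronic energy between the minima at the two ends of the path at B3LYP-D3(BJ)/def2-SVP in the gas phase that comes to -53.4 kcal/mol.

How high is the climb to the transition state? The calculation gives a barrier of 8.8 kcal/mol in electronic energy above the complex of the two partners at ωB97M-V/def2-TZVP//B3LYP-D3(BJ)/def2-SVP in the gas phase. The path's own figure is a barrier of 3.1 kcal/mol in electronic energy above the complex of the two partners at B3LYP-D3(BJ)/def2-SVP in the gas phase. The blind forecast of 24.0 kcal/mol for the barrier in electronic energy above the complex of the two partners at B3LYP-D3(BJ)/def2-SVP in the gas phase was 20.9 kcal/mol too high.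

Next comes the place of the transition state on the way. The blind forecast that the transition state would be central does not hold: the four forming and breaking bonds have made 25% of their change in bond order at the transition state, on average: by that measure (under 40% early, over 60% late) it is early; where it lies on the way, in per cent of the stretch, is another measure.

Do the bonds change together or one after the other? Along the path H1-O3 and H6-C9 change together. For H6, the blind forecast that H6-N6 would change before H6-C9 along the path stays open: the calculation does not settle it. The forecast that the path would run in one stage holds: along the path the bonds change in one stage. For steps of this kind the more reliable ωB97M-V/def2-TZVP puts the reaction energy about 9 kcal/mol lower than B3LYP-D3(BJ)/def2-SVP does, which would make it about -62 kcal/mol for this step.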